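The forecaster had the two drawn structures, the list of bonds that change, and the method to be used. It had no geometry of the saddle point and no energy. The starting material is `[H]/N=C/C(O)(O)C(O)(O)C=O` and the product is `[H]/N=C/C(O)C(O)(O)C(=O)O`; with labels the step reads `[H]/N=[CH:1]/[C:4](O)(C(O)(O)[CH:8]=[O:5])[OH:9]>>[H]/N=[CH:1]/[CH:8](C(O)(O)[C:4](O)=[O:9])[OH:5]`. The imine carbon C1 sits on C4, a carbon that carries two hydroxyl groups. Across the middle diol carbon lies the aldehyde carbon C8 with its oxygen O5. In the step C4-C1 breaks and C8-C1 forms, while O9-H9 breaks and O5-H9 forms. C4 ends as the carbon of a carboxylic acid and C8 as a carbon bearing a hydroxyl group. The reacting atoms C1, C4, O9, H9, O5 and C8 make up a ring of six.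

The forecaster reasoned that the imine on C1 could carry some negative charge in flight, and that this would cheapen the carbon transfer. It thought that the hydroxyl groups on C4 would help that carbon let go, and that the aldehyde would take up C1 readily. The forecaster judged that moving a carbon between two carbons in one cyclic step should still be costly, since carbon would bridge two centres with greater difficulty than hydrogen. The barrier was therefore expected to be high, though eased by the imine and the diol. The breaking carbon-carbon bond was expected to be clearly stretched but still present at the saddle point. The proton was expected to sit roughly midway, still on the side of O9. The forecaster argued that the energy released would offset a late geometry, so the transition state should be central.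

Now to the computed saddle point, beginning with the carbon bond that is given up. The optimised structure has C4-C1 at 1.53 Å at the reactant end of the path and C4-C1 at 2.17 Å at the transition state. The forecast of 2.15 Å for C4-C1 is 0.02 Å shorter than the calculated value and counts as a hit. The incoming partner stands at a like distance, with C8-C1 at 2.13 Å. For the proton, the geometry shows O9-H9 at 0.98 Å at the reactant end of the path and O9-H9 at 1.08 Å at the transition state. On this length, the forecast of 1.20 Å for O9-H9 is 0.12 Å longer than the calculated value and counts as a hit. The receiving oxygen is found with O5-H9 at 1.40 Å.

For the cost of the climb a convention is needed: what follows is electronic energy at ωB97M-V/def2-TZVP on geometries from B3LYP-D3(BJ)/def2-SVP in the gas phase wherever nothing else is named, with each barrier counted from the minimum at the reactant end of the path. The calculation gives a 55.3 kcal/mol barrier in electronic energy above the minimum at the reactant end of the path at ωB97M-V/def2-TZVP//B3LYP-D3(BJ)/def2-SVP in the gas phase. The blind forecast of 44.0 kcal/mol for the barrier in electronic energy above the minimum at the reactant end of the path at ωB97M-V/def2-TZVP//B3LYP-D3(BJ)/def2-SVP in the gas phase lies 11.3 kcal/mol under the calculated value. The step ends with a -17.5 kcal/mol reaction energy in electronic energy between the minima at the two ends of the path at ωB97M-V/def2-TZVP//B3LYP-D3(BJ)/def2-SVP in the gas phase.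

What remains is how far the bonds have come at the top. A word on the bookkeeping: the charges are IAO charges and the bond orders are of Wiberg's kind, in the IAO basis, at B3LYP-D3(BJ)/def2-SVP. For the carbon pair, C4-C1 has covered 65% of the way to its product bond order at the transition state, and C8-C1 has covered 37% of the way to its product bond order. For the proton pair, O9-H9 has covered 28% of the way to its product bond order, and O5-H9 has covered 27% of the way to its product bond order. Over the whole set, on average the four forming and breaking bonds stand at 39% of their change in bond order. As to the place of the saddle point on the path, the blind forecast that the transition state would be central does not hold: this is an early transition state.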